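Two dienes, `[CH2:1]=[CH:6]/[CH:5]=[CH:4]/C` and `[CH2:1]=[CH:6]/[CH:5]=[CH:4]/Br`, meet one quinone, `O=C1[CH:3]=[CH:8]C(=O)C(F)=C1`. The methyl group of the first and the bromine of the second sit on C4, a carbon that gains a bond; the other diene terminus, C1, is an unsubstituted methylene end. On the quinone, C3 and C8 each carry one hydrogen and each stands next to a carbonyl carbon, while the fluorine sits on the other ring double bond. Two bonds form, C1-C8 and C4-C3, as C8-C3, C1-C6 and C5-C4 drop to single bonds and C6-C5 rises to a double bond.

From these structures the forecaster reasoned that the quinone would be the electron-poor partner and the diene the electron-rich one. It judged that the barrier would depend mainly on how far the group on C4 raised the diene's occupied pi system. It thought the methyl group would act as a mild donor. The forecaster argued that bromine would donate weakly through its lone pairs yet pull electron density away inductively. It expected bromine to leave the diene less nucleophilic than methyl and to add some repulsion near C3. The forecaster expected the methyl member to have the lower barrier. It also guessed a size for that gap, reasoning that the group would stand remote from C1-C8 and that the quinone would be the main driver.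

Energies are given in electronic energy at ωB97M-V/def2-TZVP//B3LYP-D3(BJ)/def2-SVP in the gas phase, unless something else is named, and a barrier is counted from the separated molecules. The members are compared by their exo transition states, and the endo ones are left out. The blind forecast that the methyl member would have the lower barrier holds: the barrier in electronic energy above the separated molecules at ωB97M-V/def2-TZVP//B3LYP-D3(BJ)/def2-SVP in the gas phase for the bromo member, 17.6 kcal/mol, is higher than that for the methyl member, 14.5 kcal/mol. Now the size of the gap. The blind forecast of 1.5 kcal/mol for the gap by which the methyl member would lie below the other, both barriers taken in electronic energy above the separated molecules at ωB97M-V/def2-TZVP//B3LYP-D3(BJ)/def2-SVP in the gas phase, came out 1.6 kcal/mol too small, which counts as a hit. From one member to the other, the barrier in electronic energy above the separated molecules at ωB97M-V/def2-TZVP//B3LYP-D3(BJ)/def2-SVP in the gas phase of the bromo member lies 3.1 kcal/mol above that of the methyl member.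

Next come the transition states. Bond orders are Wiberg bond orders in the IAO basis, at B3LYP-D3(BJ)/def2-SVP. The group stands on C4. The bonds to ask about are C4-C3, at that carbon, and then C1-C8, at the other end of the diene. The two members are about the same in the mean share of their change in bond order that the two forming bonds have made, the share of its change in bond order that C1-C8 has made, the share of its change in bond order that C4-C3 has made and the synchronicity, all at the transition state. In the calculation, the transition state is early in both members.

The step ends in `C[C@H]1C=CC[C@@H]2C(=O)C(F)=CC(=O)[C@@H]21` for the methyl member and in `O=C1C=C(F)C(=O)[C@@H]2CC=C[C@@H](Br)[C@H]12` for the bromo member. The reaction energy in electronic energy between the separate, relaxed molecules of the two sides at ωB97M-V/def2-TZVP//B3LYP-D3(BJ)/def2-SVP in the gas phase for the bromo member, -46.7 kcal/mol, is lower than that for the methyl member, -43.8 kcal/mol. Finally, the barrier in electronic energy above the separated molecules at B3LYP-D3(BJ)/def2-SVP in the gas phase for the methyl member, 7.0 kcal/mol, is lower than that for the bromo member, 10.5 kcal/mol.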